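The forecaster saw the drawn structures, the bonds that change, the level and the medium, and it saw no number of the calculation. The step as drawn is `[cH:2]1[cH:10][n:7][n:5][cH:11][n:1]1.CC(=O)N(C)[C:6](C)=[CH2:3]>>CC(=O)N(C)[C@:6]1(C)[C@H:10]2[CH:2]=[N:1][C@H:11]([N:5]=[N:7]2)[CH2:3]1`. The step drawn here, read from left to right, is a Diels-Alder reaction of an azine with an alkene. Partner A is `[cH:2]1[cH:10][n:7][n:5][cH:11][n:1]1`, which bears N1, C2, N5, N7, C10 and C11, and partner B is `[CH2:3]=[C:6](C)N(C)C(C)=O`, which bears C3 and C6.

Partner A is a six-membered ring with three nitrogens and three carbons. C11 stands between N1 and N5, and C10 stands between C2 and N7. In partner B, C6 carries a methyl group and the amide nitrogen, and C3 is the methylene end of the double bond. Two bonds form, C10-C6 and C11-C3. C6-C3 drops to a single bond. The product is a bridged bicycle with a double bond between N5 and N7 and another between C2 and N1.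

The forecaster reasoned that the nitrogen on C6 would push electron density onto C3. It reasoned that C3 should then be the nucleophilic end and C6 the partially positive one. The forecaster expected C11 to be the most electron-poor site of the ring because of the two nitrogens beside it. The forecaster concluded that C3 should attack C11 first and that C6 would trail toward C10. It expected C11-C3 to sit near a normal forming-bond distance at the transition state and C10-C6 to stay long.

For the barrier, the forecaster judged the unsubstituted ring a decent diene with nothing to sharpen it. It reasoned that the acetyl group would drain part of the nitrogen lone pair. It expected the free-energy barrier to combine a modest intrinsic part with the entropic penalty of uniting two molecules. The forecaster judged the transition state to be central overall because one bond would be well advanced and the other barely begun, and the ring would have lost only part of its delocalisation.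

Now to the calculation. Its saddle point has a single imaginary frequency of 485i cm-1, and the path runs in one stage. The optimised structure has a C10-C6 distance of 2.40 Å at the transition state. The forecast of 2.80 Å for C10-C6 is 0.40 Å longer than the calculated value. The other forming bond stands at a C11-C3 distance of 1.91 Å. The forecast of 2.02 Å for C11-C3 is 0.11 Å longer than the calculated value and counts as a hit. The path ends with a C10-C6 distance of 1.59 Å at the product end of the path and a C11-C3 distance of 1.55 Å.

How far have the bonds come? Bond orders are Wiberg bond orders in the IAO basis and charges are IAO charges, at B3LYP-D3(BJ)/def2-SVP. The new bonds appear as C10-C6 with a bond order of 0.26 at the transition state and C11-C3 with a bond order of 0.54. Among the bonds already there, the same structure shows N7-N5 with a bond order of 1.62, C2-N1 with a bond order of 1.61 and C6-C3 with a bond order of 1.35. C10-C6 has made 29% of its change in bond order, and C11-C3 has made 56% of its change in bond order. The two forming bonds have made 43% of their change in bond order on average, with a synchronicity of 0.68 at the transition state. The blind forecast that the transition state would be central holds: the transition state is central.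

Charge also moves between the two molecules: partner B has given up 0.20 e of charge at the transition state, and partner A has taken up 0.20 e of charge at the transition state.

Now the energies: what follows is free energy (harmonic, 1 atm) at ωB97M-V/def2-TZVP on geometries from B3LYP-D3(BJ)/def2-SVP in the gas phase wherever nothing else is named, with each barrier counted from the separated molecules. On the frontier orbitals, the gap from the HOMO of partner B to the LUMO of partner A at B3LYP-D3(BJ)/def2-SVP, 3.9 eV, is smaller than the gap from the HOMO of partner A to the LUMO of partner B at B3LYP-D3(BJ)/def2-SVP, 6.5 eV. The cost of bending the two molecules into shape comes next. The 25.4 kcal/mol of electronic energy to distort partner A, the 15.3 kcal/mol of electronic energy to distort partner B and the electronic interaction energy of -25.2 kcal/mol between them add up to the barrier of 15.5 kcal/mol in electronic energy above the separated molecules at B3LYP-D3(BJ)/def2-SVP in the gas phase. Of the two partners, the electronic distortion energy of partner A at B3LYP-D3(BJ)/def2-SVP in the gas phase, 25.4 kcal/mol, is larger than that of partner B, 15.3 kcal/mol. Between the two sides of the step lies a reaction energy of 4.7 kcal/mol in free energy (harmonic, 1 atm) between the separate, relaxed molecules of the two sides at ωB97M-V/def2-TZVP//B3LYP-D3(BJ)/def2-SVP in the gas phase.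

Last comes the climb itself. With the saddle point and the minima on both sides kept as optimised at B3LYP-D3(BJ)/def2-SVP, the barrier in free energy (harmonic, 1 atm) above the separated molecules in the gas phase comes to 32.5 kcal/mol at B3LYP-D3(BJ)/def2-SVP, 43.4 kcal/mol at B3LYP/6-31G(d), 32.1 kcal/mol at B3LYP-D3(BJ)/6-31G(d), 37.5 kcal/mol at B3LYP-D3(BJ)/def2-TZVP and 37.4 kcal/mol at ωB97M-V/def2-TZVP. The blind forecast of 26.0 kcal/mol for the barrier in free energy (harmonic, 1 atm) above the separated molecules at ωB97M-V/def2-TZVP//B3LYP-D3(BJ)/def2-SVP in the gas phase lies 11.4 kcal/mol under the calculated value.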